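Let us put the two reactants on the board, `N[C:9](N)=[NH:1]` and `C[C:8](=O)[NH2:4]`, and read what stands around the reacting atoms. In the guanidine, C9 carries two amino groups and is drawn with a double bond to N1, which bears one hydrogen. In the acetamide, C8 carries a methyl group, a carbonyl oxygen and the amino nitrogen N4. The product is a single molecule, `C[C:8](=O)[NH:1][C:9](N)(N)[NH2:4]`. There the acetyl group sits on N1, and C9 holds four nitrogens.

Which bonds have to change? C9-N4 forms. N1-C8 forms. C8-N4 breaks. C9-N1 drops to a single bond. The four atoms C9, N1, C8 and N4 make up a ring of four at the saddle point, so we have a four-centre exchange in which the amide nitrogen is handed from one carbon to the other.

What would one guess from the drawing alone? A forecaster who saw only the structures expected a costly step. The forecaster argued that the ring is small and that the amide bond to be cut is strengthened by its conjugation with the carbonyl oxygen. It reasoned that C9 must give up its conjugation with the two amino groups and would get no new delocalisation in return. The forecaster thought that the carbonyl oxygen should help only by taking up negative charge, and that the methyl group would do little. On the geometry, the forecaster pictured the lone pair of N1 reaching the carbonyl carbon as the natural motion. It reasoned that N4 would be handed to C9 only with charge on the oxygen and C8 pyramidalised. N1-C8 was therefore expected to stand close to a single bond at the saddle point, and C9-N4 was expected to be the more open contact.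

Now the picture at the saddle point itself. The calculation gives C9-N4 at 1.89 Å and N1-C8 at 1.55 Å and C8-N4 at 1.66 Å at the transition state. For the contact to the guanidine carbon, the forecast of 1.95 Å for C9-N4 came out 0.06 Å too long, which counts as a hit. For the contact to the carbonyl carbon, the forecast of 1.60 Å for N1-C8 came out 0.05 Å too long, which counts as a hit.

Lengths of different bonds are awkward to set side by side, and bond orders serve us here. A word on what they mean: charges are IAO charges and bond orders are Wiberg bond orders in the IAO basis, at B3LYP-D3(BJ)/def2-SVP on the data set's geometries. On how far each forming bond has come: C9-N4 has made 47% of its change in bond order at the transition state, and N1-C8 has made 70% of its change in bond order. For the old amide bond, C8-N4 has made 44% of its change in bond order. On which of the two new bonds is further along: the blind forecast that N1-C8 would be further along than C9-N4 at the transition state holds: at the transition state, N1-C8 is further along than C9-N4. And the old double bond? The calculation gives C9-N1 with a bond order of 1.04 at the transition state. For the ring as a whole, on average the three forming and breaking bonds stand at 54% of their change in bond order, and the saddle point is central.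

Do the four ring atoms carry charge in an alternating way? The calculation puts a charge of 0.44 e on C9 at the transition state and a charge of -0.49 e on N1. Across the ring it puts a charge of 0.45 e on C8 and a charge of -0.50 e on N4.

Only now do we ask what this costs, and for that we fix the convention: the level is B3LYP-D3/TZVP in the gas phase and the energies are given in electronic energy, unless something else is named; a barrier is counted from the separate reactants, each as the data set optimised it on its own. The energies are the RGD1 data set's own, at B3LYP-D3/TZVP; the set assigned the saddle point to this reaction with a trained classifier and reports no path followed from it at a DFT level; bond orders and charges are ours, at B3LYP-D3(BJ)/def2-SVP on the data set's geometries. The calculation gives a 44.0 kcal/mol barrier in electronic energy at B3LYP-D3/TZVP in the gas phase (above the separate reactants, each as the data set optimised it on its own). On the height of the climb, the blind forecast of 45.0 kcal/mol for the barrier in electronic energy at B3LYP-D3/TZVP in the gas phase (above the separate reactants, each as the data set optimised it on its own) came out 1.0 kcal/mol too high, which counts as a hit. How do the two sides compare? The calculation gives a reaction energy of -1.7 kcal/mol in electronic energy at B3LYP-D3/TZVP in the gas phase (between the molecules of the two sides, each as the data set optimised it on its own). For the way back, the calculation gives a reverse barrier of 45.6 kcal/mol in electronic energy at B3LYP-D3/TZVP in the gas phase (above the product as the data set optimised it on its own).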